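The one bond that has to be made in `C[C-:7]([CH:8]=[CH2:1])[N+:5]#[C:4]c1ccc(C#N)cc1>>C[C:7]1=[CH:8][CH2:1][C:4](c2ccc(C#N)cc2)=[N:5]1` is C4-C1, and the drawing marks none as broken. In the reactant C4 is triply bonded to N5, and C1 is the methylene end of the C8-C1 double bond. With C4-C1 closed, C4-N5 drops to a double bond, C8-C1 drops to a single bond and C7-C8 rises to a double bond. The product `CC1=CCC(c2ccc(C#N)cc2)=N1` holds a five-membered ring.

The second reaction, `CC(C)C[C:4]#[N+:5][C-:7](C)[CH:8]=[CH2:1]>>CC(C)C[C:4]1=[N:5][C:7](C)=[CH:8][CH2:1]1`, starts from `[CH2:1]=[CH:8][C-:7](C)[N+:5]#[C:4]CC(C)C` and differs in one group: C4 carries isobutyl in place of 4-cyanophenyl. The varied group thus stands directly on one of the two atoms of the new bond. The substituents on C1, C8 and C7 are identical in the two members.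

What does replacing the 4-cyanophenyl group by the isobutyl group do to the barrier? How does the bond C4-C1 look at the transition state of each member? And where does each step end?

The energies come in here: here the level is ωB97M-V/def2-TZVP//B3LYP-D3(BJ)/def2-SVP in the gas phase, energies are told in electronic energy and a barrier is measured from the reactant at its lowest located minimum, save where something else is named. In the calculation, from the 4-cyanophenyl member to the isobutyl member the barrier in electronic energy above the reactant at its lowest located minimum at ωB97M-V/def2-TZVP//B3LYP-D3(BJ)/def2-SVP in the gas phase goes up by 1.3 kcal/mol, from 9.1 kcal/mol to 10.4 kcal/mol.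

Now the saddle points. The bond to ask about is C4-C1, which joins the carbon bearing the varied group to C1. By bond order is meant the Wiberg bond order in the IAO basis, at B3LYP-D3(BJ)/def2-SVP. The two members are about the same in the C4-C1 distance and the share of its change in bond order that C4-C1 has made, all at the transition state. As for the position along the path, the transition state is early in both members.

Each path ends at its product, with the five-membered ring closed. For these end points, the reaction energy in electronic energy between the reactant and the product, each at its lowest located minimum at ωB97M-V/def2-TZVP//B3LYP-D3(BJ)/def2-SVP in the gas phase for the isobutyl member, -51.6 kcal/mol, is higher than that for the 4-cyanophenyl member, -53.2 kcal/mol. The barriers can also be read at the level used for the geometries, where the barrier in electronic energy above the reactant at its lowest located minimum at B3LYP-D3(BJ)/def2-SVP in the gas phase for the isobutyl member, 12.8 kcal/mol, is higher than that for the 4-cyanophenyl member, 11.6 kcal/mol.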